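`O=[N+]([O-])/[CH:5]=[CH:7]/[CH:6]=[CH2:9].C[C:3](C=O)=[CH2:4]`

The bonds of this step change within a ring of six atoms, C3, C4, C9, C6, C7 and C5, and the reaction as drawn lays them out: `O=[N+]([O-])/[CH:5]=[CH:7]/[CH:6]=[CH2:9].C[C:3](C=O)=[CH2:4]>>C[C@@:3]1(C=O)[C@H:5]([N+](=O)[O-])[CH:7]=[CH:6][CH2:9][CH2:4]1`. As drawn, from left to right, this step is a Diels-Alder reaction. C3 bears the methyl and formyl groups, and C4 is the methylene end of that molecule. C5 bears the nitro group, and C9 is the methylene end of the other molecule. Two bonds form, C9-C4 and C5-C3. C6-C7 rises to a double bond, while C9-C6, C7-C5 and C4-C3 drop to a single bond. The transition state is endo, with the formyl group s-cis to the reacting C4-C3 double bond.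

A single saddle point joins these structures, yet its barrier can be quoted as several numbers. How high is it in each kind of energy? And from which starting point is it counted?

The level is ωB97M-V/def2-TZVP//B3LYP-D3(BJ)/def2-SVP in the gas phase, the energies are given in electronic energy and a barrier is counted from the separated molecules, unless something else is named. The calculation arrives at a barrier that comes to 17.7 kcal/mol above the separated molecules, in electronic energy at ωB97M-V/def2-TZVP//B3LYP-D3(BJ)/def2-SVP in the gas phase.

The next entry concerns vibration. Zero-point energy is the energy of vibration that every molecule retains even in its vibrational ground state. With this term the step has a barrier that comes to 19.6 kcal/mol above the separated molecules, in electronic energy with zero-point energy at ωB97M-V/def2-TZVP//B3LYP-D3(BJ)/def2-SVP in the gas phase. Going from electronic energy to electronic energy with zero-point energy at B3LYP-D3(BJ)/def2-SVP in the gas phase raises the barrier, counted from the separated molecules, by 1.9 kcal/mol. Enthalpy comes next, with a barrier that comes to 18.7 kcal/mol above the separated molecules, in enthalpy at ωB97M-V/def2-TZVP//B3LYP-D3(BJ)/def2-SVP in the gas phase.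

Free energy is the following entry, and there the saddle point stands behind a barrier that comes to 33.2 kcal/mol above the separated molecules, in free energy (harmonic, 1 atm) at ωB97M-V/def2-TZVP//B3LYP-D3(BJ)/def2-SVP in the gas phase. Going from electronic energy to free energy (harmonic, 1 atm) at B3LYP-D3(BJ)/def2-SVP in the gas phase raises the barrier, counted from the separated molecules, by 15.5 kcal/mol. The treatment of the low modes is a further choice, and it leads to a barrier that comes to 33.7 kcal/mol above the separated molecules, in free energy (low modes after Grimme, 1 atm) at ωB97M-V/def2-TZVP//B3LYP-D3(BJ)/def2-SVP in the gas phase. The standard state is the last choice on this list. The harmonic treatment then yields a barrier that comes to 31.3 kcal/mol above the separated molecules, in free energy (harmonic, 1 M) at ωB97M-V/def2-TZVP//B3LYP-D3(BJ)/def2-SVP in the gas phase. The treatment of the low modes, for its part, yields a barrier that comes to 31.8 kcal/mol above the separated molecules, in free energy (low modes after Grimme, 1 M) at ωB97M-V/def2-TZVP//B3LYP-D3(BJ)/def2-SVP in the gas phase.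

From where is the barrier counted? Every figure so far starts at the separated molecules. The two partners also form a complex, and that complex offers a second zero. From it the calculation obtains a barrier that comes to 16.9 kcal/mol above the complex of the two partners, in electronic energy at ωB97M-V/def2-TZVP//B3LYP-D3(BJ)/def2-SVP in the gas phase. The same zero carries a barrier that comes to 21.7 kcal/mol above the complex of the two partners, in free energy (harmonic, 1 atm) at ωB97M-V/def2-TZVP//B3LYP-D3(BJ)/def2-SVP in the gas phase. With the low modes treated after Grimme, the entry is a barrier that comes to 20.3 kcal/mol above the complex of the two partners, in free energy (low modes after Grimme, 1 atm) at ωB97M-V/def2-TZVP//B3LYP-D3(BJ)/def2-SVP in the gas phase. Counted from the complex of the two partners the barrier in electronic energy at B3LYP-D3(BJ)/def2-SVP in the gas phase is 1.9 kcal/mol higher than counted from the separated molecules. Keep basis-set superposition in mind: with a double-zeta basis, partners that sit close use each other's basis functions, so the complex and the saddle point both come out a few kcal/mol too low relative to the separated molecules.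

Where does the step lead, once the ring of `C[C@]1(C=O)CCC=C[C@H]1[N+](=O)[O-]` has closed? The path shows a -37.5 kcal/mol reaction energy between the minima at the two ends of the path, in electronic energy at B3LYP-D3(BJ)/def2-SVP in the gas phase. The step yields a -42.2 kcal/mol reaction energy between the minima at the two ends of the path, in electronic energy at ωB97M-V/def2-TZVP//B3LYP-D3(BJ)/def2-SVP in the gas phase.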